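Exam question: trace the reaction `c1ccc([C:7]#[N+:5][N-:6][C:3](c2ccoc2)=[CH2:1])cc1>>c1ccc([C:7]2=[N:5][N:6]=[C:3](c3ccoc3)[CH2:1]2)cc1` along its path, starting from the structures and ending with the barrier and the reaction energy.

Answer: the left-hand structure is an open chain that runs C7, N5, N6, C3, C1. C7 carries a phenyl ring and is triply bonded to N5, which bears a formal positive charge. N5 is joined to N6, which bears a formal negative charge. N6 is bonded to C3, and C3 carries a furan ring. C3 is doubly bonded to C1, a methylene end with two hydrogens and no other group. The carbons at the two ends of the chain are C7, next to the phenyl ring, and C1, with the furan ring one atom away on C3.

In the right-hand structure C7 is joined to C1. The drawn product holds a five-membered ring. Its atoms are C7, N5, N6, C3 and C1. Both formal charges are gone there, the link between the two nitrogens is drawn single on both sides, and the phenyl and furan rings are drawn alike on both sides. C7-C1 is the new bond. C3-C1 drops to a single bond. N6-C3 rises to a double bond. C7-N5 drops from a triple bond to a double bond.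

The step drawn here, read from left to right, is a 1,5-electrocyclisation of an N-vinyl nitrile imine.

For the path, energies are given in electronic energy at B3LYP-D3(BJ)/def2-SVP in the gas phase, unless something else is named, and a barrier is counted from the minimum at the reactant end of the path. Throughout, charges are IAO charges and bond orders are Wiberg bond orders in the IAO basis. The path runs in one stage.

The atoms to look at are C7 and C1. 3% into the stretch of the path in which the bonds change, the electronic energy at B3LYP-D3(BJ)/def2-SVP in the gas phase stands at 12.6 kcal/mol above the minimum at the reactant end of the path; C7-C1 is 2.70 Å long (bond order 0.11).

Where does the transition state lie? The transition state comes at 31% of the stretch of the path in which the bonds change.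

How far has the bond change come there? Judged by how far the bond change has come at the transition state, 26% (under 40% early, over 60% late), the transition state is early; the per cent of the stretch says where it lies on the way, which is another measure.

How high is that saddle point? The climb comes out as a barrier of 16.5 kcal/mol in electronic energy above the minimum at the reactant end of the path at B3LYP-D3(BJ)/def2-SVP in the gas phase. Beside it stands a barrier of 13.3 kcal/mol in electronic energy above the minimum at the reactant end of the path at ωB97M-V/def2-TZVP//B3LYP-D3(BJ)/def2-SVP in the gas phase.

Past the saddle point, the bond to look at is again C7-C1. 51% into the stretch of the path in which the bonds change, the electronic energy at B3LYP-D3(BJ)/def2-SVP in the gas phase stands at 12.0 kcal/mol above the minimum at the reactant end of the path; C7-C1 is 2.20 Å long (bond order 0.57).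

At 51% of that stretch the path is not yet at its end: the energy there lies 52.8 kcal/mol above the minimum at the product end of the path. The step as drawn has a -40.8 kcal/mol reaction energy in electronic energy between the minima at the two ends of the path at B3LYP-D3(BJ)/def2-SVP in the gas phase. With the geometries unchanged, a better level, ωB97M-V/def2-TZVP, gives this step a reaction energy of -51.2 kcal/mol.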